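`O=C[C@H]1[C@H](C(F)(F)F)[C@H:8]2[N:6]=[N:3][C@@H:5]1[CH:1]=[N:2]2>>O=C[C@H]1[C@H](C(F)(F)F)[CH:8]=[N:2][CH:1]=[CH:5]1.[N:3]#[N:6]`

`CC[C@@H]1[C@@H](C=O)[C@@H:5]2[CH:1]=[N:2][C@H:8]1[N:6]=[N:3]2>>CC[C@@H]1[C@@H](C=O)[CH:5]=[CH:1][N:2]=[CH:8]1.[N:3]#[N:6]`

One class holds both reactions shown: taken from left to right as drawn, either one is a retro-Diels-Alder loss of dinitrogen from the bridged adduct of an azine and an alkene or allene.

The two drawings differ in one group: the trifluoromethyl member carries a trifluoromethyl group on the ring carbon where the ethyl member carries an ethyl group. On the left-hand side of each reaction stands one bridged molecule. In it N3 and N6, joined by a double bond, span C5 and C8; C1 and N2 form a second bridge between the same two carbons, and two further ring carbons a third. On the right-hand side stand two molecules: a six-membered ring and dinitrogen. For both members alike, C5-N3 and N6-C8 are gone on the right-hand side. C5-C1 and C8-N2, single on the left, are double on the right. N2-C1, double on the left, is single on the right. N3-N6, double on the left, is triple on the right. The changed group sits on no atom whose bonds change. In both members, on both sides, it stands on a ring carbon bonded directly to C8, which puts it next to such an atom. On the right-hand side that neighbour C8 carries the double bond to N2.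

The reaction energies compared are electronic ones, from the single level B3LYP-D3(BJ)/def2-SVP; the structures of reactants and products were optimised once, in the gas phase, and both media use them; a difference of 1.0 kcal/mol or less is too close to call; above that, the lower reaction energy is the more negative or less positive one; both reaction energies are defined alike: the difference between the separate, relaxed molecules of the two sides, with the left-hand side subtracted.

The trifluoromethyl member's reaction energy in the gas phase amounts to -31.4 kcal/mol, the ethyl member's to -30.3 kcal/mol; the two differ by 1.1 kcal/mol, with the trifluoromethyl member the lower.

Taken in a conductor-like polarizable continuum model of acetonitrile, the reaction energy is -28.3 kcal/mol in the trifluoromethyl member's case and -27.3 kcal/mol in the ethyl member's; the two differ by 1.0 kcal/mol: too close to call.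

The ethyl member's reaction energy less the trifluoromethyl member's equals the energy of an exchange on paper, in which the ethyl member's reaction runs forwards and the trifluoromethyl member's backwards.

Putting the conductor-like model of acetonitrile in place of the gas phase shifts the trifluoromethyl member's reaction energy by +3.1 kcal/mol and the ethyl member's by +3.0 kcal/mol; that takes the difference from +1.1 kcal/mol to +1.0 kcal/mol: a change of 0.1 kcal/mol.

From 385 reactions of this class 416 pairs were formed and counted: 0.3 kcal/mol is the median size of a difference's change, 2.4 kcal/mol that of a reaction energy's shift; in eight pairs out of ten the change is 0.7 kcal/mol or less; of 191 pairs with a lower member in the gas phase, that member is still the lower in the conductor-like model of acetonitrile in 157, the other one in none, and the call is too close in 34; this pair was itself counted for the class.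

In the case of one more pair from this class, the difference in the gas phase is kept as the estimate in the conductor-like model of acetonitrile, with 0.7 kcal/mol either way covering eight cases out of ten; of the 191 ranked pairs the ranking survives in 157; for a single reaction energy the median shift is 2.4 kcal/mol: at least twice a difference's 0.3 kcal/mol; what is measured is the change of medium, not the error of the continuum model.

For this pair the rule is off by 0.1 kcal/mol, a miss within the 0.7 kcal/mol that covers eight pairs in ten; in the gas phase the lower reaction energy belongs to the trifluoromethyl member; in the conductor-like model of acetonitrile the call is too close.

How often such an estimate holds was counted on some computed cases of the class; for further cases it may hold less often.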